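`C/[CH:4]=[CH:5]/[CH:1]=[CH2:8].C1COC(C[CH:7]=[O:6])O1`

Six atoms, C4, C5, C1, C8, O6 and C7, make up the ring in which the bonds change in `C/[CH:4]=[CH:5]/[CH:1]=[CH2:8].C1COC(C[CH:7]=[O:6])O1>>C[C@@H:4]1[CH:5]=[CH:1][CH2:8][O:6][C@@H:7]1CC1OCCO1`. The step drawn here, read from left to right, is a hetero-Diels-Alder reaction of a diene with a heterodienophile. C4 carries a methyl group, and C7 is the aldehyde carbon. C4-C7 forms and C8-O6 forms, so a ring closes. C5-C1 rises to a double bond. C4-C5 drops to a single bond, C1-C8 drops to a single bond, and C7-O6 drops to a single bond. The calculation finds an endo transition state for this change.

How high is the barrier of this one saddle point, and what becomes of its value when the kind of energy or the zero of the count is changed? Throughout, the level is ωB97M-V/def2-TZVP//B3LYP-D3(BJ)/def2-SVP in the gas phase, the energies are given in electronic energy and a barrier is counted from the separated molecules, unless something else is named. On this convention, the calculation assigns the saddle point a barrier that comes to 25.6 kcal/mol in electronic energy above the separated molecules at ωB97M-V/def2-TZVP//B3LYP-D3(BJ)/def2-SVP in the gas phase.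

Now the kind of energy. With zero-point energy included, the same saddle point has a barrier that comes to 27.9 kcal/mol in electronic energy with zero-point energy above the separated molecules at ωB97M-V/def2-TZVP//B3LYP-D3(BJ)/def2-SVP in the gas phase. The enthalpy count yields a barrier that comes to 26.9 kcal/mol in enthalpy above the separated molecules at ωB97M-V/def2-TZVP//B3LYP-D3(BJ)/def2-SVP in the gas phase. The free energy of activation is the difference in Gibbs free energy between the transition state and its starting point, the quantity that enters the rate constant in transition-state theory. The harmonic treatment gives a barrier that comes to 41.0 kcal/mol in free energy (harmonic, 1 atm) above the separated molecules at ωB97M-V/def2-TZVP//B3LYP-D3(BJ)/def2-SVP in the gas phase. Treating the low modes after Grimme brings a barrier that comes to 41.9 kcal/mol in free energy (low modes after Grimme, 1 atm) above the separated molecules at ωB97M-V/def2-TZVP//B3LYP-D3(BJ)/def2-SVP in the gas phase. A change of standard state turns the harmonic figure into a barrier that comes to 39.1 kcal/mol in free energy (harmonic, 1 M) above the separated molecules at ωB97M-V/def2-TZVP//B3LYP-D3(BJ)/def2-SVP in the gas phase. The same change, with the low modes after Grimme, yields a barrier that comes to 40.0 kcal/mol in free energy (low modes after Grimme, 1 M) above the separated molecules at ωB97M-V/def2-TZVP//B3LYP-D3(BJ)/def2-SVP in the gas phase.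

From where is the climb counted? The two partners also form a complex, and this minimum at the reactant end of the path is a second starting point. Counted from it, the saddle point has a barrier that comes to 26.5 kcal/mol in electronic energy above the complex of the two partners at ωB97M-V/def2-TZVP//B3LYP-D3(BJ)/def2-SVP in the gas phase. For the same complex, the harmonic treatment gives a barrier that comes to 32.0 kcal/mol in free energy (harmonic, 1 M) above the complex of the two partners at ωB97M-V/def2-TZVP//B3LYP-D3(BJ)/def2-SVP in the gas phase.

The two zeros can also be set side by side directly. Counted from the complex of the two partners the barrier in electronic energy at B3LYP-D3(BJ)/def2-SVP in the gas phase is 2.1 kcal/mol higher than counted from the separated molecules. One caution: in a basis of this size each partner borrows the other's basis functions once the two are close, which lowers the complex and the transition state by a few kcal/mol against the separated molecules (basis-set superposition).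

The path ends in the six-membered ring of `C[C@@H]1C=CCO[C@@H]1CC1OCCO1`. The step has a reaction energy that comes to -21.5 kcal/mol in electronic energy between the minima at the two ends of the path at B3LYP-D3(BJ)/def2-SVP in the gas phase. The same path has a reaction energy that comes to -23.9 kcal/mol in electronic energy between the minima at the two ends of the path at ωB97M-V/def2-TZVP//B3LYP-D3(BJ)/def2-SVP in the gas phase.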